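The ring of reacting atoms at the saddle point of `CC(C)/[CH:7]=[S+:4]/[O-:3].C[CH:1]=[CH2:9]>>CC(C)[C@H:7]1[S:4][O:3][C@@H:1](C)[CH2:9]1` has five atoms: C7, S4, O3, C1 and C9. As drawn, from left to right, this step is a 1,3-dipolar cycloaddition of a sulfine (a thiocarbonyl oxide) to an alkene.

The isopropyl group stands on C7 of the dipole, and the methyl group stands on C1 of the alkene. From the drawn structures, C7-C9 and O3-C1 are the two bonds that form. C7-S4 drops to a single bond, and C9-C1 drops to a single bond. The saddle point is endo, with the methyl group as the reference group.

The saddle point and the minima on both sides were optimised at B3LYP-D3(BJ)/def2-SVP in the gas phase, and each further level in this account is a single point on those geometries. Three questions stand open. What does each further level do to the barrier, set against the level of the geometry? How high is the barrier at each level? What reaction energy does each level assign to the step?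

Unless something else is named, an energy here is an electronic energy at B3LYP-D3(BJ)/def2-SVP in the gas phase, and a barrier is counted from the separated molecules. The shifts come first, taken one functional after another. Two of the levels share a functional and differ in basis set. Set against B3LYP-D3(BJ)/def2-SVP, M06-2X/6-31G(d)//B3LYP-D3(BJ)/def2-SVP raises the barrier, counted from the separated molecules, by 2.9 kcal/mol, both in electronic energy in the gas phase. For the other member of that pair, set against B3LYP-D3(BJ)/def2-SVP, M06-2X/def2-TZVP//B3LYP-D3(BJ)/def2-SVP raises the barrier, counted from the separated molecules, by 9.8 kcal/mol, both in electronic energy in the gas phase. Two further levels form a second such pair. Set against B3LYP-D3(BJ)/def2-SVP, ωB97X-D/6-311+G(d,p)//B3LYP-D3(BJ)/def2-SVP raises the barrier, counted from the separated molecules, by 7.5 kcal/mol, both in electronic energy in the gas phase. For its partner, set against B3LYP-D3(BJ)/def2-SVP, ωB97X-D/def2-TZVP//B3LYP-D3(BJ)/def2-SVP raises the barrier, counted from the separated molecules, by 12.6 kcal/mol, both in electronic energy in the gas phase. One level remains, with a functional of its own. Here, set against B3LYP-D3(BJ)/def2-SVP, ωB97M-V/def2-TZVP//B3LYP-D3(BJ)/def2-SVP raises the barrier, counted from the separated molecules, by 10.4 kcal/mol, both in electronic energy in the gas phase.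

The barriers themselves follow in the same order of levels, opened by the level of the geometry. The step has a barrier in electronic energy above the separated molecules at B3LYP-D3(BJ)/def2-SVP in the gas phase that comes to 8.2 kcal/mol. The first pair then assigns it a barrier in electronic energy above the separated molecules at M06-2X/6-31G(d)//B3LYP-D3(BJ)/def2-SVP in the gas phase that comes to 11.0 kcal/mol. The other member of that pair gives a barrier in electronic energy above the separated molecules at M06-2X/def2-TZVP//B3LYP-D3(BJ)/def2-SVP in the gas phase that comes to 18.0 kcal/mol. The second pair opens with a barrier in electronic energy above the separated molecules at ωB97X-D/6-311+G(d,p)//B3LYP-D3(BJ)/def2-SVP in the gas phase that comes to 15.7 kcal/mol. Its partner gives a barrier in electronic energy above the separated molecules at ωB97X-D/def2-TZVP//B3LYP-D3(BJ)/def2-SVP in the gas phase that comes to 20.8 kcal/mol. The remaining level assigns a barrier in electronic energy above the separated molecules at ωB97M-V/def2-TZVP//B3LYP-D3(BJ)/def2-SVP in the gas phase that comes to 18.6 kcal/mol.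

Now the reaction energies, in that same order. The step from the two reactants to the ring of the product has a reaction energy in electronic energy between the separate, relaxed molecules of the two sides at B3LYP-D3(BJ)/def2-SVP in the gas phase that comes to -46.8 kcal/mol. The first pair opens with a reaction energy in electronic energy between the separate, relaxed molecules of the two sides at M06-2X/6-31G(d)//B3LYP-D3(BJ)/def2-SVP in the gas phase that comes to -55.2 kcal/mol. Its other member gives a reaction energy in electronic energy between the separate, relaxed molecules of the two sides at M06-2X/def2-TZVP//B3LYP-D3(BJ)/def2-SVP in the gas phase that comes to -39.1 kcal/mol. The second pair opens with a reaction energy in electronic energy between the separate, relaxed molecules of the two sides at ωB97X-D/6-311+G(d,p)//B3LYP-D3(BJ)/def2-SVP in the gas phase that comes to -44.9 kcal/mol. Its partner gives a reaction energy in electronic energy between the separate, relaxed molecules of the two sides at ωB97X-D/def2-TZVP//B3LYP-D3(BJ)/def2-SVP in the gas phase that comes to -34.8 kcal/mol. The remaining level assigns a reaction energy in electronic energy between the separate, relaxed molecules of the two sides at ωB97M-V/def2-TZVP//B3LYP-D3(BJ)/def2-SVP in the gas phase that comes to -38.3 kcal/mol.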